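Start with what is drawn. The anion `CC[C@@:8](COC(C)=O)([C:7](=[O:6])[O-:2])[N+:4](=O)[O-]` has four different groups on C8: an ethyl group, a methylene end bearing the ester group, the carboxylate through C7, and the nitro group through N4. C7 carries O2 and O6, and N4 is bonded directly to C8.

The step as drawn is `CC[C@@:8](COC(C)=O)([C:7](=[O:6])[O-:2])[N+:4](=O)[O-]>>CC[C:8](COC(C)=O)=[N+:4]([O-])[O-].[C:7](=[O:6])=[O:2]`. As drawn, from left to right, this step is a loss of carbon dioxide from a nitroacetate anion. C7-C8 breaks, C7 leaves with O2 and O6 as carbon dioxide, and C8-N4 rises to a double bond. On the right-hand side the negative charge sits on the oxygens of the nitrogen, and C8 has three neighbours in place of four.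

A chemist looking at this would want to know what the break costs and what it pays back. The forecaster reasoned that the electron pair of the breaking bond would stay on C8 and pass into the nitro group. It expected the nitro group to ease the developing anion along the whole path. The forecaster argued that the strength of a carbon-carbon single bond would still keep the barrier above zero. The forecaster judged that stable carbon dioxide plus a delocalized anion would outweigh the cost of the broken bond and leave the reaction downhill.

How high is the climb? The setting, unless another is named: electronic energy, ωB97M-V/def2-TZVP//B3LYP-D3(BJ)/ma-def2-SVP (with p functions on hydrogen), a conductor-like polarizable continuum model of water, with a barrier measured from the reactant at its lowest located minimum; the geometries were optimised in that medium too. The calculation puts the break at a 16.4 kcal/mol barrier in electronic energy above the reactant at its lowest located minimum at ωB97M-V/def2-TZVP//B3LYP-D3(BJ)/ma-def2-SVP (with p functions on hydrogen) in a conductor-like polarizable continuum model of water. The blind forecast of 20.0 kcal/mol for the barrier in electronic energy above the reactant at its lowest located minimum at ωB97M-V/def2-TZVP//B3LYP-D3(BJ)/ma-def2-SVP (with p functions on hydrogen) in a conductor-like polarizable continuum model of water turned out 3.6 kcal/mol too high.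

What happens to that figure with other kinds of energy? Zero-point energy is the vibrational energy that every molecule keeps even in its lowest state. With that term included, the climb stands at a 14.6 kcal/mol barrier in electronic energy with zero-point energy above the reactant at its lowest located minimum at ωB97M-V/def2-TZVP//B3LYP-D3(BJ)/ma-def2-SVP (with p functions on hydrogen) in a conductor-like polarizable continuum model of water. Enthalpy is the next kind, with a 14.8 kcal/mol barrier in enthalpy above the reactant at its lowest located minimum at ωB97M-V/def2-TZVP//B3LYP-D3(BJ)/ma-def2-SVP (with p functions on hydrogen) in a conductor-like polarizable continuum model of water. Free energy brings a 13.9 kcal/mol barrier in free energy (harmonic, 1 atm) above the reactant at its lowest located minimum at ωB97M-V/def2-TZVP//B3LYP-D3(BJ)/ma-def2-SVP (with p functions on hydrogen) in a conductor-like polarizable continuum model of water. The treatment of low modes gives a 14.1 kcal/mol barrier in free energy (low modes after Grimme, 1 atm) above the reactant at its lowest located minimum at ωB97M-V/def2-TZVP//B3LYP-D3(BJ)/ma-def2-SVP (with p functions on hydrogen) in a conductor-like polarizable continuum model of water. The standard state comes last, and the harmonic route has a 13.9 kcal/mol barrier in free energy (harmonic, 1 M) above the reactant at its lowest located minimum at ωB97M-V/def2-TZVP//B3LYP-D3(BJ)/ma-def2-SVP (with p functions on hydrogen) in a conductor-like polarizable continuum model of water. The low-mode route has a 14.1 kcal/mol barrier in free energy (low modes after Grimme, 1 M) above the reactant at its lowest located minimum at ωB97M-V/def2-TZVP//B3LYP-D3(BJ)/ma-def2-SVP (with p functions on hydrogen) in a conductor-like polarizable continuum model of water.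

Where does the count start? The path has an end of its own on the reactant side, and that starting point gives a 16.4 kcal/mol barrier in electronic energy above the minimum at the reactant end of the path at ωB97M-V/def2-TZVP//B3LYP-D3(BJ)/ma-def2-SVP (with p functions on hydrogen) in a conductor-like polarizable continuum model of water.

Where does the step lead? The path ends at a 9.2 kcal/mol reaction energy in electronic energy between the minima at the two ends of the path at ωB97M-V/def2-TZVP//B3LYP-D3(BJ)/ma-def2-SVP (with p functions on hydrogen) in a conductor-like polarizable continuum model of water. The calculation also has a 6.9 kcal/mol reaction energy in electronic energy between the minima at the two ends of the path at B3LYP-D3(BJ)/ma-def2-SVP (with p functions on hydrogen) in a conductor-like polarizable continuum model of water. Last comes a 12.3 kcal/mol reaction energy in electronic energy between the separate, relaxed molecules of the two sides at ωB97M-V/def2-TZVP//B3LYP-D3(BJ)/ma-def2-SVP (with p functions on hydrogen) in a conductor-like polarizable continuum model of water. The blind forecast of -8.0 kcal/mol for the reaction energy in electronic energy between the separate, relaxed molecules of the two sides at ωB97M-V/def2-TZVP//B3LYP-D3(BJ)/ma-def2-SVP (with p functions on hydrogen) in a conductor-like polarizable continuum model of water turned out 20.3 kcal/mol too low.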